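`C[B-:4](C)([CH2:1][CH:6]=[CH2:5])[N+:8](C)=[CH2:2]`

Six atoms make the ring I watch: B4, C1, C6, C5, C2 and N8. I walk around it once. B4 is bonded to C1, and C1 to C6. C6 is double-bonded to C5. C2 is double-bonded to N8, and N8 is bonded back to B4. The one open link lies between C5 and C2.

Here is the step as drawn: `C[B-:4](C)([CH2:1][CH:6]=[CH2:5])[N+:8](C)=[CH2:2]>>C[B:4](C)[N:8](C)[CH2:2][CH2:5][CH:6]=[CH2:1]`.

Now I compare the two sides. C5-C2 forms. C1-B4 breaks. C6-C1 rises to a double bond. C5-C6 drops to a single bond. N8-C2 drops to a single bond. The formal charges on B4 and N8 are gone on the right. As drawn, from left to right, this step is a transfer of the allyl group from boron to the imine carbon within the adduct of an allylborane with an imine, over a ring of six, giving an aminoborane. In the calculation, the saddle point of this ring is a boat.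

That settles the bonds. Now the energy. How high is this saddle point? The phrase "the barrier" can carry several correct numbers for one saddle point. Does the number move when the level changes on fixed geometries? Does it move in a continuum solvent? Where does the step end?

I pin down my terms before I quote anything: unless something else is named, an energy here is an electronic energy at ωB97M-V/def2-TZVP on geometries from B3LYP-D3(BJ)/def2-SVP in the gas phase, and a barrier is counted from the reactant at its lowest located minimum. On that footing, the step has a barrier in electronic energy above the reactant at its lowest located minimum at ωB97M-V/def2-TZVP//B3LYP-D3(BJ)/def2-SVP in the gas phase that comes to 12.5 kcal/mol.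

Now I hold the geometries still and change the level. With the saddle point and the minima on both sides kept as optimised at B3LYP-D3(BJ)/def2-SVP, the barrier in electronic energy above the reactant at its lowest located minimum in the gas phase comes to 8.4 kcal/mol at B3LYP-D3(BJ)/def2-SVP, 10.6 kcal/mol at B3LYP/6-31G(d), 9.2 kcal/mol at B3LYP-D3(BJ)/def2-TZVP, 10.6 kcal/mol at M06-2X/6-31G(d) and 12.5 kcal/mol at ωB97M-V/def2-TZVP.

I take the shifts one at a time. I begin here: set against B3LYP-D3(BJ)/def2-SVP, B3LYP/6-31G(d)//B3LYP-D3(BJ)/def2-SVP raises the barrier, counted from the reactant at its lowest located minimum, by 2.2 kcal/mol, both in electronic energy in the gas phase. Next, set against B3LYP-D3(BJ)/def2-SVP, B3LYP-D3(BJ)/def2-TZVP//B3LYP-D3(BJ)/def2-SVP moves the barrier, counted from the reactant at its lowest located minimum, by 0.8 kcal/mol, which counts as about the same, both in electronic energy in the gas phase. Then I check the remaining one: set against B3LYP-D3(BJ)/def2-SVP, M06-2X/6-31G(d)//B3LYP-D3(BJ)/def2-SVP raises the barrier, counted from the reactant at its lowest located minimum, by 2.2 kcal/mol, both in electronic energy in the gas phase.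

Now the surroundings. I have two solvents, each with two continuum models. I start with this one: going from the gas phase to a conductor-like polarizable continuum model of acetonitrile at B3LYP-D3(BJ)/def2-SVP, in electronic energy, raises the barrier, counted from the reactant at its lowest located minimum, by 2.1 kcal/mol. Its second model comes next: going from the gas phase to the SMD (solvation model based on density) continuum model of acetonitrile at B3LYP-D3(BJ)/def2-SVP, in electronic energy, raises the barrier, counted from the reactant at its lowest located minimum, by 2.0 kcal/mol. I turn to the other solvent: going from the gas phase to a conductor-like polarizable continuum model of toluene at B3LYP-D3(BJ)/def2-SVP, in electronic energy, raises the barrier, counted from the reactant at its lowest located minimum, by 1.1 kcal/mol. One entry remains: going from the gas phase to the SMD (solvation model based on density) continuum model of toluene at B3LYP-D3(BJ)/def2-SVP, in electronic energy, moves the barrier, counted from the reactant at its lowest located minimum, by 0.9 kcal/mol, which counts as about the same.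

That leaves the end of the path, the aminoborane on the right of the drawing.

The step has a reaction energy in electronic energy between the minima at the two ends of the path at B3LYP-D3(BJ)/def2-SVP in the gas phase that comes to -28.9 kcal/mol.

It also has a reaction energy in electronic energy between the minima at the two ends of the path at ωB97M-V/def2-TZVP//B3LYP-D3(BJ)/def2-SVP in the gas phase that comes to -28.4 kcal/mol.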